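Two bonds are at stake in `C[BH-:9](C)[O+:8]=[CH:6]Cc1ccc(C(F)(F)F)cc1>>C[B:9](C)[O:8][CH2:6]Cc1ccc(C(F)(F)F)cc1`: H9-C6 has to form and B9-H9 has to break. As drawn, from left to right, this step is a hydride shift from boron to carbon in the Lewis adduct of a borane and a carbonyl compound. I take nothing in that drawing on trust, so I read it atom by atom. On the left, B9 carries two methyl groups and H9, and it is joined to O8. B9 bears the negative formal charge and O8 the positive one. O8 is drawn with a double bond to C6. C6 carries one hydrogen of its own and a methylene group, and that methylene group leads to a benzene ring with the trifluoromethyl group on it. On the right, both formal charges are gone. The former H9 now stands on C6, which has become a methylene carbon, and C6-O8 drops to a single bond. B9 keeps its two methyl groups and stays joined to O8, and it has three neighbours where the left side gave it four. The ring and the trifluoromethyl group are drawn alike on both sides, and no label stands on them.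

A drawing carries the atoms and their bonds; energies and distances have to come from the calculation. As a convention, energies are given in electronic energy at B3LYP-D3(BJ)/def2-SVP in the gas phase, unless something else is named, and a barrier is counted from the minimum at the reactant end of the path. In the same way, the bond orders are of Wiberg's kind, in the IAO basis.

Where does H9 stand between B9 and C6 near the start of the stretch in which the bonds change, and what is the energy there? At 1% of the stretch of the path in which the bonds change the electronic energy at B3LYP-D3(BJ)/def2-SVP in the gas phase is 9.8 kcal/mol above the minimum at the reactant end of the path, with H9-C6 at 2.12 Å (bond order 0.04), B9-H9 at 1.23 Å (0.88).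

The next thing to test is the saddle point itself, the one place on the path that H9 has to pass. Where does the transition state lie? The transition state lies at 19% of the stretch of the path in which the bonds change; judged by how far the bond changes have come, the transition state is early. How high does it stand over the reactant minimum? The calculation finds a barrier in electronic energy above the minimum at the reactant end of the path at B3LYP-D3(BJ)/def2-SVP in the gas phase that comes to 10.5 kcal/mol, beside a barrier in electronic energy above the minimum at the reactant end of the path at ωB97M-V/def2-TZVP//B3LYP-D3(BJ)/def2-SVP in the gas phase that comes to 9.7 kcal/mol. The path has a single stage.

What do H9-C6 and B9-H9 look like further on, on the far side of the saddle point? At 73% of the stretch of the path in which the bonds change the electronic energy at B3LYP-D3(BJ)/def2-SVP in the gas phase is 15.6 kcal/mol below the minimum at the reactant end of the path, with H9-C6 at 1.16 Å (bond order 0.74), B9-H9 at 1.64 Å (0.15). At 73% of that stretch the path is not yet at its end: the energy there lies 34.1 kcal/mol above the minimum at the product end of the path. The step comes with a reaction energy of -49.7 kcal/mol in electronic energy between the minima at the two ends of the path at B3LYP-D3(BJ)/def2-SVP in the gas phase.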